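In `COC(=O)Oc1cccc([C:1]#[N+:2][S-:4])c1` the carbon C1 bears an aryl ring, and on that ring a methyl carbonate group, attached through oxygen, stands meta to C1. C1 is triply bonded to N2, which carries a formal positive charge and is bonded in turn to the terminal S4, which carries a formal negative charge. In `Cl[C:5]#[CH:8]` the triple bond C8-C5 has a chlorine on C5 and a hydrogen on C8. The product is `COC(=O)Oc1cccc(-[c:1]2[n:2][s:4][c:5](Cl)[cH:8]2)c1`. As drawn, from left to right, this step is a 1,3-dipolar cycloaddition of a nitrile sulfide to an alkyne. Two new bonds form, one at each end of the alkyne. C1-C8 forms, joining the carbon that holds the aryl ring to the carbon that holds the hydrogen. S4-C5 forms, joining the terminal sulfur to the carbon that holds the chlorine. C1-N2 is drawn triple in the reactant and as a ring bond in the product, and so is C8-C5. The product's ring has five members, in the order C1, N2, S4, C5, C8. In it, C1, C5 and C8 each have three neighbours where the reactants give them two, and S4 has two neighbours where the reactant gives it one. The formal charges on N2 and S4 are absent from the product. The barriers told here are electronic energies, all at B3LYP-D3(BJ)/def2-SVP; a barrier is counted from the separated molecules; no structure was relaxed in a solvent model: each such model acts on the gas-phase geometries as they are. This step has a barrier of 7.4 kcal/mol in the gas phase and one of 8.6 kcal/mol in a conductor-like polarizable continuum model of toluene, a shift of +1.2 kcal/mol with the change of medium. Across the 413 steps counted in this class, the barrier shifts by a median of +1.3 kcal/mol, in eight of ten steps by +1.0 kcal/mol to +2.0 kcal/mol; this step belongs to those counted and lies within that span. Should a further step of the class come up, the class's rule gives that step's barrier in the conductor-like model of toluene as the one in the gas phase plus 1.3 kcal/mol, plus or minus 0.7 kcal/mol, the span's greatest distance from the median; the margin is as wide as the shift scatters in the class and says nothing of a model's accuracy; at 0.7 kcal/mol the margin is over half of the median's 1.3 kcal/mol: the rule says which way the barrier shifts rather than how far. For the step at hand, 7.4 kcal/mol plus 1.3 kcal/mol gives 8.7 kcal/mol; the calculation in the conductor-like model of toluene gives 8.6 kcal/mol; the two lie 0.1 kcal/mol apart, inside the margin; with nothing added the gap would be 1.2 kcal/mol.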